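The step as drawn is `C1C[C:4](=[CH2:5])[C:3]1=[CH2:2].Fc1cc(F)cc([CH:7]=[O:8])c1>>Fc1cc(F)cc([C@@H:7]2[CH2:2][C:3]3=[C:4](CC3)[CH2:5][O:8]2)c1`. The methylene ends C2 and C5 sit on C3 and C4, two adjacent carbons of a four-membered ring. The aldehyde carbon C7 carries a hydrogen, the doubly bonded O8 and a phenyl ring with two fluorine atoms, each meta to C7. As drawn, from left to right, this step is a hetero-Diels-Alder reaction of a diene with a heterodienophile. Two bonds form, C2-C7 and C5-O8, and they close a six-membered ring that contains O8. C7-O8, C2-C3 and C4-C5 each drop to a single bond. C3-C4 rises to a double bond within the four-membered ring.

The forecaster reasoned that the four-membered ring locks the two methylene groups in the reactive arrangement. It thought that the fluorine atoms would make the aldehyde a better partner. The forecaster argued that a carbonyl group should still react less readily than an alkene. The loss of conjugation between aryl ring and carbonyl group was expected to push the barrier up. For the overall energy, two pi bonds becoming two sigma bonds should be favourable. The forecaster expected costs from the new double bond in the four-membered ring and the lost conjugation. It concluded that the step would be downhill, though less so than an all-carbon counterpart.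

What follows is electronic energy at ωB97M-V/def2-TZVP on geometries from B3LYP-D3(BJ)/def2-SVP in the gas phase, with each barrier counted from the separated molecules, wherever nothing else is named. The calculation arrives at a barrier that comes to 22.6 kcal/mol in electronic energy above the separated molecules at ωB97M-V/def2-TZVP//B3LYP-D3(BJ)/def2-SVP in the gas phase. The blind forecast of 25.0 kcal/mol for the barrier in electronic energy above the separated molecules at ωB97M-V/def2-TZVP//B3LYP-D3(BJ)/def2-SVP in the gas phase lies 2.4 kcal/mol over the calculated value.

The same saddle point can be quoted in other kinds of energy. With zero-point energy included, the figure is a barrier that comes to 24.6 kcal/mol in electronic energy with zero-point energy above the separated molecules at ωB97M-V/def2-TZVP//B3LYP-D3(BJ)/def2-SVP in the gas phase. Enthalpy brings a barrier that comes to 23.7 kcal/mol in enthalpy above the separated molecules at ωB97M-V/def2-TZVP//B3LYP-D3(BJ)/def2-SVP in the gas phase. The free energy of activation is the difference in free energy between the saddle point and the separated reactants, the quantity that enters a rate constant. The Grimme treatment of the low modes yields a barrier that comes to 38.9 kcal/mol in free energy (low modes after Grimme, 1 atm) above the separated molecules at ωB97M-V/def2-TZVP//B3LYP-D3(BJ)/def2-SVP in the gas phase.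

The geometries can also be kept while the method changes: one set of structures, the saddle point and the minima on both sides as optimised at B3LYP-D3(BJ)/def2-SVP, gives a barrier in electronic energy above the separated molecules in the gas phase of 17.8 kcal/mol at B3LYP-D3(BJ)/def2-SVP, 28.3 kcal/mol at B3LYP/6-31G(d), 20.1 kcal/mol at M06-2X/6-311+G(d,p), 20.0 kcal/mol at ωB97X-D/def2-SVP and 22.6 kcal/mol at ωB97M-V/def2-TZVP.

The continuum media come last. For acetonitrile, the barrier, counted from the separated molecules, rises by 1.1 kcal/mol on the way from the gas phase into a conductor-like polarizable continuum model of acetonitrile, at B3LYP-D3(BJ)/def2-SVP, in electronic energy.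

The step leads to the product. The two sides have a -21.9 kcal/mol reaction energy in electronic energy between the separate, relaxed molecules of the two sides at ωB97M-V/def2-TZVP//B3LYP-D3(BJ)/def2-SVP in the gas phase. The blind forecast of -18.0 kcal/mol for the reaction energy in electronic energy between the separate, relaxed molecules of the two sides at ωB97M-V/def2-TZVP//B3LYP-D3(BJ)/def2-SVP in the gas phase lies 3.9 kcal/mol over the calculated value. The path has a -13.9 kcal/mol reaction energy in electronic energy between the minima at the two ends of the path at ωB97M-V/def2-TZVP//B3LYP-D3(BJ)/def2-SVP in the gas phase.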